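What has to be known here, and what can be read off the structures alone? Start at the reactant end of the path, where every bond stands as drawn. The reaction as drawn is `N#C[C@H:5]1[C:8](=O)[CH:3]=[C:1]1F>>N#C/[CH:5]=[C:1](\F)[CH:3]=[C:8]=O`. On the left is a ring of four carbon atoms. Going round it one meets C5, which carries the cyano group and a hydrogen; C8, the carbonyl carbon; C3, which carries a hydrogen; and C1, which carries the fluorine. C3 and C1 share the ring's double bond, and C1 is joined back to C5. On the right the ring is gone and the same four carbons form an open chain, running C5, C1, C3, C8, with the oxygen on C8, the cyano group on C5 and the fluorine on C1. As drawn, from left to right, this step is an electrocyclic ring opening of a cyclobutenone to a vinylketene.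

Now count what the drawings demand. C8-C5 breaks. C8-C3 rises to a double bond, C1-C5 rises to a double bond, and C3-C1 drops to a single bond. Nothing new joins two atoms that were apart.

Before asking about the path, fix the terms: charges are IAO charges and bond orders are Wiberg bond orders in the IAO basis. Then the open questions can be put. Does the path stop anywhere between its two ends? How high is its summit above the reactant? Where, in the stretch in which the bonds change, does that summit lie? And what has become of C8-C5 there?

The energies need the same care: what follows is electronic energy at B3LYP-D3(BJ)/def2-SVP in the gas phase wherever nothing else is named, with each barrier counted from the minimum at the reactant end of the path.

The bond to watch is C8-C5, with its length and its bond order beside each energy. At 6% of the stretch of the path in which the bonds change the electronic energy at B3LYP-D3(BJ)/def2-SVP in the gas phase is 5.5 kcal/mol above the minimum at the reactant end of the path, with C8-C5 at 1.70 Å (bond order 0.78).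

One point is a sample, and the whole path is the question. Is there a minimum between the two ends? The path has a single stage.

The next thing to pin down is the height of the summit. The calculation puts the climb at a 14.6 kcal/mol barrier in electronic energy above the minimum at the reactant end of the path at B3LYP-D3(BJ)/def2-SVP in the gas phase; beside it stands an 18.6 kcal/mol barrier in electronic energy above the minimum at the reactant end of the path at ωB97M-V/def2-TZVP//B3LYP-D3(BJ)/def2-SVP in the gas phase.

A height says where the summit stands in energy, and its position among the bond changes is a separate matter. Where does it stand? The transition state comes at 57% of the stretch of the path in which the bonds change, and judged by how far the bond changes have come, the transition state is central.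

At that summit the thing to read is C8-C5 once more. At 57% of the stretch of the path in which the bonds change the electronic energy at B3LYP-D3(BJ)/def2-SVP in the gas phase is 14.6 kcal/mol above the minimum at the reactant end of the path, with C8-C5 at 2.13 Å (bond order 0.39). The point at 57% of that stretch is not the path's end: its energy stands 24.2 kcal/mol above the minimum at the product end of the path. The step comes out with a -9.6 kcal/mol reaction energy in electronic energy between the minima at the two ends of the path at B3LYP-D3(BJ)/def2-SVP in the gas phase.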